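In `C[C:9](=[CH2:8])[C:5](C)=[O:3].C1C[CH:7]=[CH:6]O1>>C[C:9]1=[C:5](C)[O:3][C@H:7]2CCO[C@H:6]2[CH2:8]1`, C8-C6 forms, O3-C7 forms, C8-C9 drops to a single bond, C5-O3 drops to a single bond, C6-C7 drops to a single bond, and C9-C5 rises to a double bond.

As drawn, from left to right, this step is a hetero-Diels-Alder reaction of a heterodiene with an alkene.

The heterodiene is an open-chain unsaturated ketone, and its four reacting atoms run in a row: O3, C5, C9, C8. O3 is the carbonyl oxygen, doubly bonded to C5, and C5 carries a methyl group. C9 is joined to C5 by a single bond, carries a second methyl group, and is doubly bonded to C8, a terminal methylene carbon with two hydrogens. The alkene is a dihydrofuran, a five-membered ring of one oxygen and four carbons. Its double bond lies between C6 and C7, and each of these carbons bears one hydrogen. C6 is bonded directly to the ring oxygen, whereas C7 is bonded to a ring methylene group. The labels pair the ends: the methylene end C8 of the heterodiene meets C6, the carbon that bears the ring oxygen, and O3 meets C7. At the saddle point the reacting atoms form a ring of six atoms, and the shape is endo. New in the product is a six-membered ring containing O3, with a double bond between the two methyl-bearing carbons C5 and C9. This ring is fused to the five-membered ring at C6 and C7, which are now stereocentres, each with one hydrogen.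

Electronic energies in the gas phase, barriers from the separated molecules; both levels on geometries from B3LYP-D3(BJ)/def2-SVP. This step's barrier reads 29.1 kcal/mol at M06-2X/def2-TZVP and 29.2 kcal/mol at ωB97M-V/def2-TZVP, a move by +0.1 kcal/mol. Over 153 steps of the class, computed alike, that change has a median of +0.4 kcal/mol; its middle eight tenths run from 0.0 kcal/mol to +0.8 kcal/mol: this step lies inside that span. Between M06-2X/def2-TZVP and ωB97M-V/def2-TZVP the class's median move is small, +0.4 kcal/mol: on a next step of this class computed alike it is the allowance that counts: 0.4 kcal/mol around the barrier at M06-2X/def2-TZVP with the median added, as in eight of ten or more of these steps. On this step itself 29.1 kcal/mol with the median added gives 29.5 kcal/mol, 0.3 kcal/mol from the 29.2 kcal/mol at ωB97M-V/def2-TZVP: within that allowance; taken as it is, the barrier at M06-2X/def2-TZVP misses that at ωB97M-V/def2-TZVP by 0.1 kcal/mol; this step is itself among the 153 steps counted.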